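`Cl[C:4]#[N+:5][O-:2].COC(=O)[C:9]#[C:7]c1ccccc1`

I start with what sits where. C4 carries a chlorine and a triple bond to N5, and N5 carries O2. N5 has a formal plus charge and O2 a formal minus charge. On the other molecule a triple bond joins C9 and C7. C9 carries the ester group and C7 carries the phenyl group. Here is the step as drawn: `Cl[C:4]#[N+:5][O-:2].COC(=O)[C:9]#[C:7]c1ccccc1>>COC(=O)[c:9]1[c:4](Cl)[n:5][o:2][c:7]1-c1ccccc1`.

The step drawn here, read from left to right, is a 1,3-dipolar cycloaddition of a nitrile oxide to an alkyne.

Two bonds must form: C4-C9 and O2-C7. That closes a ring of five atoms: C4, N5, O2, C7 and C9. I commit to that much from the drawing.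

Before any number, I take up the forecaster's reading. The forecaster reasoned that the ester and phenyl groups would make the alkyne an electron-poor, conjugated partner. It reasoned that the chlorine on C4 would make the dipole somewhat electron-poor as well. The forecaster judged that this mismatch would take away some frontier-orbital stabilization. It expected these substituents to slow an intrinsically facile addition slightly. It reasoned that two pi bonds would be traded for two new sigma bonds. It expected the new aromatic ring to add extra stabilization. It expected the ester and phenyl groups to stay conjugated. The forecaster concluded that the step should run downhill.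

I need an energy now. What follows is electronic energy at ωB97M-V/def2-TZVP on geometries from B3LYP-D3(BJ)/def2-SVP in the gas phase wherever nothing else is named, with each barrier counted from the separated molecules. The calculation gives a barrier of 9.5 kcal/mol in electronic energy above the separated molecules at ωB97M-V/def2-TZVP//B3LYP-D3(BJ)/def2-SVP in the gas phase. On this climb, the blind forecast of 13.0 kcal/mol for the barrier in electronic energy above the separated molecules at ωB97M-V/def2-TZVP//B3LYP-D3(BJ)/def2-SVP in the gas phase was 3.5 kcal/mol too high.

Now I move the starting point. That second count comes to a barrier of 14.8 kcal/mol in electronic energy above the complex of the two partners at ωB97M-V/def2-TZVP//B3LYP-D3(BJ)/def2-SVP in the gas phase. I check the gap between the two zeros on the geometry's own footing. Counted from the complex of the two partners the barrier in electronic energy at B3LYP-D3(BJ)/def2-SVP in the gas phase is 8.2 kcal/mol higher than counted from the separated molecules. Keep basis-set superposition in mind: with a double-zeta basis, partners that sit close use each other's basis functions, so the complex and the saddle point both come out a few kcal/mol too low relative to the separated molecules.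

Next I keep the geometries and change the method. The barrier in electronic energy above the separated molecules in the gas phase, always with the saddle point and the minima on both sides as optimised at B3LYP-D3(BJ)/def2-SVP, comes to 4.9 kcal/mol at B3LYP-D3(BJ)/def2-SVP, 7.7 kcal/mol at B3LYP-D3(BJ)/def2-TZVP, 12.9 kcal/mol at M06-2X/def2-TZVP and 9.5 kcal/mol at ωB97M-V/def2-TZVP. Each step away from the starting method can be read as a shift. In electronic energy in the gas phase, the change from B3LYP-D3(BJ)/def2-SVP to B3LYP-D3(BJ)/def2-TZVP//B3LYP-D3(BJ)/def2-SVP raises the barrier, counted from the separated molecules, by 2.8 kcal/mol. In electronic energy in the gas phase, the change from B3LYP-D3(BJ)/def2-SVP to M06-2X/def2-TZVP//B3LYP-D3(BJ)/def2-SVP raises the barrier, counted from the separated molecules, by 8.0 kcal/mol.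

Solvent comes last. Going from the gas phase to a conductor-like polarizable continuum model of acetonitrile at B3LYP-D3(BJ)/def2-SVP, in electronic energy, raises the barrier, counted from the separated molecules, by 2.3 kcal/mol. Going from the gas phase to the SMD (solvation model based on density) continuum model of acetonitrile at B3LYP-D3(BJ)/def2-SVP, in electronic energy, raises the barrier, counted from the separated molecules, by 1.8 kcal/mol. Going from the gas phase to a conductor-like polarizable continuum model of toluene at B3LYP-D3(BJ)/def2-SVP, in electronic energy, raises the barrier, counted from the separated molecules, by 1.2 kcal/mol. Going from the gas phase to the SMD (solvation model based on density) continuum model of toluene at B3LYP-D3(BJ)/def2-SVP, in electronic energy, raises the barrier, counted from the separated molecules, by 1.6 kcal/mol.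

Now I go to where the step leads. The path ends with a -91.1 kcal/mol reaction energy in electronic energy between the minima at the two ends of the path at ωB97M-V/def2-TZVP//B3LYP-D3(BJ)/def2-SVP in the gas phase. The geometry optimisation shows a -84.8 kcal/mol reaction energy in electronic energy between the minima at the two ends of the path at B3LYP-D3(BJ)/def2-SVP in the gas phase. The two sides show a -96.4 kcal/mol reaction energy in electronic energy between the separate, relaxed molecules of the two sides at ωB97M-V/def2-TZVP//B3LYP-D3(BJ)/def2-SVP in the gas phase. The blind forecast of -62.0 kcal/mol for the reaction energy in electronic energy between the separate, relaxed molecules of the two sides at ωB97M-V/def2-TZVP//B3LYP-D3(BJ)/def2-SVP in the gas phase was 34.4 kcal/mol too high.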